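`O=[S:4]1(=O)[CH2:3][CH:8]=[CH:9][C@@H:1]1c1ccoc1>>O=[S:4]=O.c1cc(/[CH:1]=[CH:9]/[CH:8]=[CH2:3])co1`

`O=[S:4]1(=O)[CH2:3][CH:8]=[CH:9][C@H:1]1c1ccc(Br)cc1>>O=[S:4]=O.Brc1ccc(/[CH:1]=[CH:9]/[CH:8]=[CH2:3])cc1`

Read from left to right, both reactions drawn here are of one class: each is a cheletropic loss of sulfur dioxide from a 3-sulfolene to a diene.

What stays the same in the 3-furyl member and the 4-bromophenyl member is the ring: each reactant has five ring atoms, one sulfur and four carbons, with two oxygen atoms on the sulfur. In both, S4 is bonded to the methylene carbon C3 and to the ring carbon C1, which bears the varied group. C3 is joined to C8, C8 is joined to C9 by the ring double bond, and C9 is joined to C1. In both reactions C3-S4 and C1-S4 break, and no bond forms between atoms that were apart. C3-C8 rises to a double bond, C9-C1 rises to a double bond, and C8-C9 drops to a single bond. The one group that differs stands on C1: the 3-furyl group, a furan ring, in the 3-furyl member, and the 4-bromophenyl group, a benzene ring with bromine para to the point of attachment, in the 4-bromophenyl member. It sits directly on a reacting atom, a carbon whose bond to S4 breaks. The products are sulfur dioxide and an open-chain diene with a methylene end at C3, the group on C1 and C8 lying trans across the C9-C1 double bond.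

The zero of both barriers is the reactant at its lowest located minimum; all barriers here are electronic energies from one level, B3LYP-D3(BJ)/def2-SVP; which barrier is the lower is said only for gaps over 1.0 kcal/mol; the energies in both media rest on the geometries optimised in the gas phase.

In the gas phase the barrier is 14.9 kcal/mol for the 3-furyl member and 15.7 kcal/mol for the 4-bromophenyl member, a gap of 0.8 kcal/mol: too close to call.

In a conductor-like polarizable continuum model of toluene one finds a barrier of 15.1 kcal/mol for the 3-furyl member and of 16.2 kcal/mol for the 4-bromophenyl member: the two lie 1.1 kcal/mol apart, and the 3-furyl member has the lower barrier.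

With the change of medium the 3-furyl member's barrier moves by +0.2 kcal/mol and the 4-bromophenyl member's by +0.5 kcal/mol: the gap (the 4-bromophenyl member's barrier less the 3-furyl member's) goes from +0.8 kcal/mol to +1.1 kcal/mol and so moves by 0.3 kcal/mol.

With 397 pairs of 293 reactions of this class counted, the median size of a barrier's move is 0.6 kcal/mol, that of a gap's move 0.4 kcal/mol; 0.8 kcal/mol or less holds for eight of ten gaps; among the 225 pairs with a called gap in the gas phase the order is the same in the conductor-like model of toluene for 197, the other way round for none and too close to call for 28; this pair is among those counted.

For a further pair of this class, carry the gap over from the gas phase to the conductor-like model of toluene unchanged and allow 0.8 kcal/mol, which covers eight cases of ten; the barriers themselves move somewhat further: 0.6 kcal/mol in the median against 0.4 kcal/mol, less than twice as far; these numbers are on the change of medium alone, not on how true the continuum model is.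

This pair's own move of the gap, 0.3 kcal/mol, lies within the 0.8 kcal/mol of eight in ten; and an order that cannot be called in the gas phase is called in the conductor-like model of toluene: the lower barrier is the 3-furyl member's.

How often such an estimate holds was counted on some computed cases of the class; for further cases it may hold less often.

The gas-phase barriers are better taken from ωB97M-V/def2-TZVP, which on the same geometries gives 28.6 kcal/mol for the 3-furyl member and 29.4 kcal/mol for the 4-bromophenyl member.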